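`O=[S:2]1(=O)[CH2:5][CH:1]=[CH:3][C@H:8]1Cl>>O=[S:2]=O.Cl/[CH:8]=[CH:3]\[CH:1]=[CH2:5]`

`O=[S:2]1(=O)[CH2:5][CH:1]=[CH:3][C@H:8]1F>>O=[S:2]=O.F/[CH:8]=[CH:3]\[CH:1]=[CH2:5]`

The two reactions shown share their class: either one, taken from left to right as drawn, is a cheletropic loss of sulfur dioxide from a 3-sulfolene to a diene.

In the chloro member and the fluoro member alike, the left-hand side is one molecule: a five-membered ring of S2, C5, C1, C3 and C8, with two oxygen atoms on S2 and a double bond between C1 and C3. The right-hand side of each holds two molecules: sulfur dioxide and an open-chain diene of the four carbon atoms. In both reactions, C5-S2 and C8-S2 break. C5-C1 rises to a double bond, and C3-C8 rises to a double bond. C1-C3 drops to a single bond. The one group changed is the halogen atom: chlorine in the chloro member, fluorine in the fluoro member. On the left-hand side it sits on C8, the ring carbon bonded to S2 and an atom whose bonds change. On the right-hand side it sits on C8 again, now a terminal carbon of the diene, double-bonded to C3.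

Reaction energies are ranked with their signs, the more negative being the lower, and not ranked at 1.0 kcal/mol or less apart; both reaction energies are defined alike: the difference between the separate, relaxed molecules of the two sides, with the left-hand side subtracted; structures are not part of the comparison: reactants and products are those optimised at B3LYP-D3(BJ)/def2-SVP for both levels; only the level changes; the reaction energies stay electronic and in the gas phase.

The reaction energies at B3LYP-D3(BJ)/def2-SVP are 1.1 kcal/mol (the chloro member) and -0.7 kcal/mol (the fluoro member); the two differ by 1.8 kcal/mol, with the fluoro member the lower.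

At B3LYP-D3(BJ)/def2-TZVP, 6.6 kcal/mol is computed as the reaction energy of the chloro member, 5.9 kcal/mol as that of the fluoro member; with a difference of 0.7 kcal/mol no lower member is named.

On paper, the fluoro member's reaction forwards and the chloro member's backwards add up to an exchange, whose energy is the fluoro member's reaction energy less the chloro member's.

On going from B3LYP-D3(BJ)/def2-SVP to B3LYP-D3(BJ)/def2-TZVP the reaction energy of the chloro member shifts by +5.5 kcal/mol, the one of the fluoro member by +6.6 kcal/mol; the difference reads -1.8 kcal/mol at B3LYP-D3(BJ)/def2-SVP and -0.7 kcal/mol at B3LYP-D3(BJ)/def2-TZVP and so changes by 1.1 kcal/mol.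

From 293 reactions of this class 397 pairs were formed and counted: one reaction energy shifts by 4.3 kcal/mol and a pair's difference by 0.5 kcal/mol (median sizes); in eight pairs out of ten the difference changes by 1.1 kcal/mol at most; a lower member is named at B3LYP-D3(BJ)/def2-SVP in 300 pairs; at B3LYP-D3(BJ)/def2-TZVP that member stays lower in 274, gives way in none, and the call is too close in 26; this pair was itself counted.

If a further pair from the class is to be judged, the difference at B3LYP-D3(BJ)/def2-SVP is kept as the estimate at B3LYP-D3(BJ)/def2-TZVP, with 1.1 kcal/mol either way covering eight cases out of ten; of the 300 ranked pairs the ranking survives in 274; the 0.5 kcal/mol of a difference compares with 4.3 kcal/mol for a reaction energy on its own: at least double; the 1.1 kcal/mol reflects how the differences scatter, not how accurate either level is.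

In this pair the difference changes by 1.1 kcal/mol, within the rule's 1.1 kcal/mol; the ranking that can be given at B3LYP-D3(BJ)/def2-SVP, with the fluoro member lower, is too close to call at B3LYP-D3(BJ)/def2-TZVP.

How often such an estimate holds was counted on some computed cases of the class; for further cases it may hold less often.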